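Two bonds have to break in `CO[C:5]1=[C:1](OC(C)C)[CH2:2][N:3]=[N:7][CH2:8]1>>CO[C:5]([C:1](OC(C)C)=[CH2:2])=[CH2:8].[N:3]#[N:7]`: C2-N3 and C8-N7. Each joins a ring methylene to a nitrogen of the six-membered ring. The carbon part of the ring then has to reorganise: C2-C1 rises to a double bond, C5-C8 rises to a double bond, and C1-C5 drops to a single bond. The isopropoxy group stays on C1, the methoxy group stays on C5, and N3 and N7 leave as one molecule, with N3-N7 rising to a triple bond. The step drawn here, read from left to right, is a retro-Diels-Alder loss of dinitrogen from a 3,6-dihydropyridazine to a diene.

What remains open? How high does the saddle point of this step lie above the reactant, how much energy separates the two sides, and how far do these numbers differ from level to level?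

The saddle point and the minima on both sides were optimised at B3LYP-D3(BJ)/def2-SVP in the gas phase. Every other level named below is a single point on those structures. Energies are given in electronic energy at B3LYP-D3(BJ)/def2-SVP in the gas phase and a barrier is counted from the reactant at its lowest located minimum, unless something else is named.

How high is the barrier at the geometry's own level? The calculation gives an 11.4 kcal/mol barrier in electronic energy above the reactant at its lowest located minimum at B3LYP-D3(BJ)/def2-SVP in the gas phase. The step as a whole comes out with a reaction energy that comes to -38.8 kcal/mol in electronic energy between the separate, relaxed molecules of the two sides at B3LYP-D3(BJ)/def2-SVP in the gas phase.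

What does PBE0-D3(BJ)/def2-TZVP make of those structures? Its single points yield a 14.0 kcal/mol barrier in electronic energy above the reactant at its lowest located minimum at PBE0-D3(BJ)/def2-TZVP//B3LYP-D3(BJ)/def2-SVP in the gas phase. For the whole step they yield a reaction energy that comes to -35.3 kcal/mol in electronic energy between the separate, relaxed molecules of the two sides at PBE0-D3(BJ)/def2-TZVP//B3LYP-D3(BJ)/def2-SVP in the gas phase. From B3LYP-D3(BJ)/def2-SVP to PBE0-D3(BJ)/def2-TZVP//B3LYP-D3(BJ)/def2-SVP the barrier, counted from the reactant at its lowest located minimum, rises by 2.6 kcal/mol; both barriers are in electronic energy in the gas phase.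

Two levels remain, and they share a name for the method and differ in basis set. Which numbers belong to ωB97X-D/def2-SVP, whose basis set is that of the optimisation? The single points on this dihydropyridazine step come to a 17.2 kcal/mol barrier in electronic energy above the reactant at its lowest located minimum at ωB97X-D/def2-SVP//B3LYP-D3(BJ)/def2-SVP in the gas phase. Across the whole step stands a reaction energy that comes to -36.5 kcal/mol in electronic energy between the separate, relaxed molecules of the two sides at ωB97X-D/def2-SVP//B3LYP-D3(BJ)/def2-SVP in the gas phase. From B3LYP-D3(BJ)/def2-SVP to ωB97X-D/def2-SVP//B3LYP-D3(BJ)/def2-SVP the barrier, counted from the reactant at its lowest located minimum, rises by 5.8 kcal/mol; both barriers are in electronic energy in the gas phase.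

And with the other basis set, at ωB97X-D/6-311+G(d,p)? The saddle point then stands at a 15.1 kcal/mol barrier in electronic energy above the reactant at its lowest located minimum at ωB97X-D/6-311+G(d,p)//B3LYP-D3(BJ)/def2-SVP in the gas phase. The two sides of the step are separated by a reaction energy that comes to -40.4 kcal/mol in electronic energy between the separate, relaxed molecules of the two sides at ωB97X-D/6-311+G(d,p)//B3LYP-D3(BJ)/def2-SVP in the gas phase. From B3LYP-D3(BJ)/def2-SVP to ωB97X-D/6-311+G(d,p)//B3LYP-D3(BJ)/def2-SVP the barrier, counted from the reactant at its lowest located minimum, rises by 3.7 kcal/mol; both barriers are in electronic energy in the gas phase.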